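Notes on this step, so I can reread them later. The forecaster could see the structures, the bonds that change, the level and the medium; it could see no number from the calculation. Here is the step as drawn: `CO[C:6]1=[CH:7][C:3](=O)[C@@H:9]1Oc1ccccc1>>CO/[C:6]([CH:7]=[C:3]=O)=[CH:9]\Oc1ccccc1`. As drawn, from left to right, this step is an electrocyclic ring opening of a cyclobutenone to a vinylketene.

First, what the drawing alone gives. The reactant holds a four-membered ring with a carbonyl group in it. C3 is the carbonyl carbon, C6 carries the methoxy group, and C9 carries the phenoxy group and one hydrogen. C7 links C3 to C6. C3-C9 breaks, C3-C7 rises to a double bond, C6-C9 rises to a double bond, and C7-C6 drops to a single bond. In the product, C3 is doubly bonded to its oxygen and to C7, and the ring is gone.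

Now the forecast. The forecaster reasoned that the phenoxy group should rotate outward and ease the opening by donating into the breaking bond. It thought the methoxy group would enrich the diene-like fragment that forms. The forecaster expected the opening of the four-membered ring to push the step along as well. It also expected a product somewhat above the reactant in enthalpy, which should keep the transition state from being very early. The forecaster judged that these effects would balance out at one figure for the barrier. The forecaster assumed that the breaking bond would stretch by the share usual for such openings. It reasoned that bond breaking and migration of the pi bond would run together. The forecaster concluded that a mildly uphill step pushed by its opening ring should have a central transition state.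

On to the calculation. The saddle point comes with a single imaginary frequency of 428i cm-1.

Take the bond that has to go. The path begins with a C3-C9 distance of 1.58 Å at the reactant end of the path, and the saddle point has a C3-C9 distance of 2.15 Å at the transition state. The forecast of 2.15 Å for C3-C9 came out exactly right, which counts as a hit.

How far have the bonds come? By bond order is meant the Wiberg bond order in the IAO basis, by charge the IAO charge, at B3LYP-D3(BJ)/def2-SVP. The two bonds at the carbonyl carbon show a C3-C9 bond order of 0.37 at the transition state and a C3-C7 bond order of 1.40. The two bonds at the methoxy-bearing carbon show a C6-C9 bond order of 1.27 and a C7-C6 bond order of 1.27. The carbonyl carbon shows a charge of 0.35 e on C3 at the reactant end of the path, and then a charge of 0.38 e on C3 at the transition state. The phenoxy-bearing carbon shows a charge of 0.01 e on C9 at the reactant end of the path, and then a charge of -0.10 e on C9 at the transition state. C3-C9 stands at 61% of its change in bond order, and along the path the bonds change in one stage. On the position of the saddle point, the blind forecast that the transition state would be central does not hold: this is a late transition state.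

Energies are the last question. Unless something else is named, an energy here is an enthalpy at PBE0-D3(BJ)/def2-TZVP on geometries from B3LYP-D3(BJ)/def2-SVP in the gas phase, and a barrier is counted from the minimum at the reactant end of the path. The step as a whole comes with an 8.2 kcal/mol reaction energy in enthalpy between the minima at the two ends of the path at PBE0-D3(BJ)/def2-TZVP//B3LYP-D3(BJ)/def2-SVP in the gas phase.

Before the height of the climb, a note on the surroundings. Going from the gas phase to a conductor-like polarizable continuum model of toluene at B3LYP-D3(BJ)/def2-SVP, in electronic energy, raises the barrier, counted from the reactant at its lowest located minimum, by 1.8 kcal/mol. Going from the gas phase to the SMD (solvation model based on density) continuum model of toluene at B3LYP-D3(BJ)/def2-SVP, in electronic energy, raises the barrier, counted from the reactant at its lowest located minimum, by 2.2 kcal/mol. Going from the gas phase to a conductor-like polarizable continuum model of acetonitrile at B3LYP-D3(BJ)/def2-SVP, in electronic energy, raises the barrier, counted from the reactant at its lowest located minimum, by 3.3 kcal/mol. Going from the gas phase to the SMD (solvation model based on density) continuum model of acetonitrile at B3LYP-D3(BJ)/def2-SVP, in electronic energy, raises the barrier, counted from the reactant at its lowest located minimum, by 3.8 kcal/mol.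

Now, how high is the climb? On the geometries optimised at B3LYP-D3(BJ)/def2-SVP, the saddle point's and those of the minima on both sides, the barrier in enthalpy above the minimum at the reactant end of the path in the gas phase comes to 19.8 kcal/mol at B3LYP-D3(BJ)/def2-SVP, 20.3 kcal/mol at B3LYP-D3(BJ)/6-31G(d), 22.6 kcal/mol at PBE0-D3(BJ)/def2-SVP, 23.9 kcal/mol at ωB97X-D/6-311+G(d,p) and 21.2 kcal/mol at PBE0-D3(BJ)/def2-TZVP. The blind forecast of 27.0 kcal/mol for the barrier in enthalpy above the minimum at the reactant end of the path at PBE0-D3(BJ)/def2-TZVP//B3LYP-D3(BJ)/def2-SVP in the gas phase came out 5.8 kcal/mol too high.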